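Take the two molecules as drawn. In `c1ccc([C:7]#[N+:9][S-:3])cc1` a phenyl ring sits on C7, C7 is triple-bonded to N9, which carries the positive formal charge, and S3 at the end of the chain carries the negative one and has no other group on it. In `C1CC1[CH:8]=[CH2:2]` a cyclopropyl ring sits on C8, and C2 at the other end of the double bond is a plain methylene end. So one reacting molecule has a group at its carbon end and none at its sulfur end, and the other has a group at one alkene carbon and none at the other.

For someone who wants one ring isomer, the practical question is how the alkene lines up. Two bonds form, and there are two ways to pair the ends. One way is drawn as `c1ccc([C:7]#[N+:9][S-:3])cc1.C1CC1[CH:8]=[CH2:2]>>c1ccc([C:7]2=[N:9][S:3][CH2:2][C@H:8]2C2CC2)cc1`: C7-C8 forms and S3-C2 forms. This is the substituted carbon at carbon path, and it joins the ring-bearing C8 to the phenyl-bearing C7. The other way is drawn as `c1ccc([C:7]#[N+:9][S-:3])cc1.C1CC1[CH:8]=[CH2:2]>>c1ccc([C:7]2=[N:9][S:3][C@@H:8](C3CC3)[CH2:2]2)cc1`: C7-C2 forms and S3-C8 forms. This is the substituted carbon at sulfur path, and it joins the ring-bearing C8 to S3. Either way the product is a five-membered ring with sulfur and nitrogen side by side. C7-N9 is drawn triple in the reactant and double in each product, and C8-C2 is drawn double in the reactant and single in each product.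

The forecaster reasoned that the phenyl and cyclopropyl groups would get in each other's way on the substituted carbon at carbon path. It reasoned that the bare S3 would take the substituted carbon with little penalty. The forecaster assumed that the cyclopropyl group would act as a mild donor and would put the larger orbital lobe of the alkene on C2. It reasoned that the accepting orbital would have its larger lobe on C7, and that this would pair C7 with C2. The forecaster expected that the substituted carbon at sulfur path would have the lower barrier. The forecaster expected a clear gap between the two barriers.

Energies are given in electronic energy at ωB97M-V/def2-TZVP//B3LYP-D3(BJ)/def2-SVP in the gas phase and a barrier is counted from the separated molecules, unless something else is named. As to the two barriers, the blind forecast that the substituted carbon at sulfur path would have the lower barrier holds: the barrier in electronic energy above the separated molecules at ωB97M-V/def2-TZVP//B3LYP-D3(BJ)/def2-SVP in the gas phase on the substituted carbon at carbon path, 10.8 kcal/mol, is higher than that on the substituted carbon at sulfur path, 9.6 kcal/mol. The blind forecast of 3.0 kcal/mol for the gap by which the substituted carbon at sulfur path would lie below the other, both barriers taken in electronic energy above the separated molecules at ωB97M-V/def2-TZVP//B3LYP-D3(BJ)/def2-SVP in the gas phase, came out 1.8 kcal/mol too large, which counts as a hit.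

Now follow the two new bonds up to the saddle point of each path. The optimised structure has C7-C8 at 2.25 Å and S3-C2 at 2.67 Å at the transition state of the substituted carbon at carbon path. Its rival has C7-C2 at 2.23 Å and S3-C8 at 2.86 Å at the transition state of the substituted carbon at sulfur path.

Back to the energies for the plain comparison: in the calculation, the barrier in electronic energy above the separated molecules at ωB97M-V/def2-TZVP//B3LYP-D3(BJ)/def2-SVP in the gas phase of the substituted carbon at sulfur path lies 1.2 kcal/mol below that of the substituted carbon at carbon path. The substituted carbon at sulfur path is favoured over the substituted carbon at carbon path, of the paths computed.

What sets the two saddle points apart? For this question, charges are IAO charges and bond orders are Wiberg bond orders in the IAO basis, at B3LYP-D3(BJ)/def2-SVP. On position along the path, the transition state is early in both paths. At the transition state of the substituted carbon at carbon path, C7-C8 and S3-C2 are about equally far along. At the phenyl-bearing carbon, the charge on C7 at the transition state of the substituted carbon at carbon path, 0.10 e, and that at the transition state of the substituted carbon at sulfur path, 0.11 e, are about the same. At the sulfur end, the charge on S3 at the transition state of the substituted carbon at carbon path, 0.04 e, is more positive than that at the transition state of the substituted carbon at sulfur path, 0.00 e.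

Turning to the two ring products, the reaction energy in electronic energy between the separate, relaxed molecules of the two sides at ωB97M-V/def2-TZVP//B3LYP-D3(BJ)/def2-SVP in the gas phase on the substituted carbon at sulfur path, -52.0 kcal/mol, is lower than that on the substituted carbon at carbon path, -50.6 kcal/mol. A second look at the barriers closes the comparison: the barrier in electronic energy above the separated molecules at B3LYP-D3(BJ)/def2-SVP in the gas phase on the substituted carbon at carbon path, 7.0 kcal/mol, is higher than that on the substituted carbon at sulfur path, 4.6 kcal/mol.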